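`C/[N:3]=[C:9](c1ccncc1)/[CH:4]=[C:8](/C)[O:7][C:5](C)=O`

A methyl group sits on N3, a pyridine ring sits on C9, and an acetyl group sits on O7 in the reaction as drawn: `C/[N:3]=[C:9](c1ccncc1)/[CH:4]=[C:8](/C)[O:7][C:5](C)=O>>C[N:3](/[C:9](c1ccncc1)=[CH:4]\[C:8](C)=[O:7])[C:5](C)=O`. The step drawn here, read from left to right, is a 1,5-shift of an acyl group from oxygen to nitrogen. The reactant holds an imine and an enol acetate in one molecule, joined through the chain N3, C9, C4, C8, O7. N3 has a double bond to C9 and a single bond to its methyl group, and it carries no hydrogen. C9 is bonded to N3, to C4 and to the pyridine ring, which is attached through the carbon opposite its ring nitrogen. None of the bonds of that ring changes. C4 bears one hydrogen and has a double bond to C8. C8 bears a methyl group and O7. O7 is singly bonded to C8 and to C5, the carbonyl carbon of the acetyl group. C5 also bears its own methyl group and its carbonyl oxygen, and both of those bonds stay as drawn.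

One bond forms and one breaks: N3-C5 forms and O7-C5 breaks. The four bonds of the chain then change order. N3-C9 drops to a single bond, C9-C4 rises to a double bond, C4-C8 drops to a single bond, and C8-O7 rises to a double bond.

In the product, `C[C:8](=[O:7])/[CH:4]=[C:9](/c1ccncc1)[N:3](C)[C:5](C)=O`, N3 bears the acetyl group alongside its methyl group and C9. That nitrogen is now an amide nitrogen. O7 is now the oxygen of a methyl ketone at C8.

On geometries from B3LYP-D3(BJ)/def2-SVP throughout: electronic energies in the gas phase, with barriers from the reactant at its lowest located minimum. This step's barrier reads 9.0 kcal/mol at B3LYP-D3(BJ)/def2-SVP and 10.8 kcal/mol at ωB97M-V/def2-TZVP, a move by +1.8 kcal/mol. In its class, 96 steps computed alike, the same change comes to +2.3 kcal/mol in the median and to between +1.2 kcal/mol and +3.1 kcal/mol in eight of ten: this step lies inside that span. For a next step of this class computed alike: add the class's median to the barrier at B3LYP-D3(BJ)/def2-SVP and allow for 1.1 kcal/mol: in eight of ten or more of these steps the sum lay that near the barrier at ωB97M-V/def2-TZVP. On this step itself 9.0 kcal/mol with the median added gives 11.3 kcal/mol, 0.5 kcal/mol from the 10.8 kcal/mol at ωB97M-V/def2-TZVP: within that allowance; without the median added the miss is 1.8 kcal/mol; this step is one of the 96 steps counted.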